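The reaction as drawn, `[CH2:1]=[N+:9]=[N-:3].Fc1cc(F)cc([C:6]#[CH:8])c1>>Fc1cc(F)cc([C:6]2=[CH:8][CH2:1][N:9]=[N:3]2)c1`, places two hydrogen atoms on C1 of diazomethane, and C1 is joined to N9, which stands between C1 and the terminal nitrogen N3. N9 carries a formal positive charge and N3 a formal negative one. The other molecule is an alkyne: its triple bond C8-C6 has a hydrogen atom on C8 and a phenyl ring on C6. That ring bears two fluorine atoms, each meta to the ring carbon joined to C6, and both ring carbons next to that carbon bear hydrogen. Diazomethane adds across the triple bond by its two ends. A new bond C1-C8 forms at the carbon with the hydrogen atom, and a new bond N3-C6 forms at the carbon with the aryl ring. C1-N9 drops to a single bond, and C8-C6 drops to a double bond. The new ring has five atoms: C1 is now a methylene carbon between C8 and N9, C6 holds N3 beside its aryl ring, C8 holds C1 beside its hydrogen, and the formal charges on N9 and N3 are gone.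

The numbers of 48 reactions of our own computing, each, as drawn, a 1,3-dipolar cycloaddition of a diazo compound to an alkyne, stand together on a card (a summary in numbers, counted over reactions of one class) of this reaction's class; all of them pair a diazo compound with a terminal alkyne; the card takes, of each reaction, the path that bonds the substituted carbon of the alkyne to the nitrogen end of the dipole. The card's members are told apart by the group on the diazo carbon and the group on the triple bond; no other drawn feature differs among them. A barrier counts from the separated molecules; all energies are electronic, at ωB97M-V/def2-TZVP//B3LYP-D3(BJ)/def2-SVP in the gas phase. On the card the middle eight tenths of the barriers run from 11.1 kcal/mol to 18.4 kcal/mol, around a median of 15.1 kcal/mol. The card checks itself: one member is left out and estimated by the median of the rest, and so each in turn; the mean miss is 2.2 kcal/mol, and for 44% of the members the estimate comes within two kcal/mol. The estimate for this reaction is 15.1 kcal/mol: the median of the members beside it. This reaction's barrier from the calculation itself is 15.5 kcal/mol. Of the card's barriers eight in ten fill a range, and this one lies inside it. The estimate stands 0.4 kcal/mol too low, which is smaller than the 2.2 kcal/mol that the card errs by on the mean. At the saddle point, C1-C8 measures 2.15 Å to 2.25 Å in eight of ten of the card's reactions, 2.21 Å by the card's estimate and 2.16 Å in the calculation; N3-C6 measures 2.30 Å to 2.54 Å in eight of ten of the card's reactions, 2.38 Å by the card's estimate and 2.54 Å in the calculation.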